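What sits on and next to the reacting atoms? In `C/[N:7]=[CH:6]/[O:4][C:8](=O)c1ccoc1>>C[N:7]([CH:6]=[O:4])[C:8](=O)c1ccoc1`, N7 carries a methyl group and is doubly bonded to C6. C6 carries one hydrogen and O4, and O4 is bonded to C8, the carbonyl carbon of an acyl group that bears a furan ring.

Which bonds have to change? Comparing the two sides, N7-C8 forms and O4-C8 breaks. C6-N7 drops to a single bond, and C6-O4 rises to a double bond. The product therefore has a methyl group, a formyl group and the furan-bearing acyl group on N7.

The step drawn here, read from left to right, is a Mumm rearrangement.

How high should the climb be? From the structures the forecaster pictured a cyclic arrangement of N7, C6, O4 and C8. The forecaster reasoned that overlap between the lone pair on N7 and C8 would be poor in that arrangement. It reasoned that the electrophilic C8 and the available lone pair on N7 would offset part of that cost. The barrier should be the balance of those effects.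

How far should the step run toward the product? The forecaster reasoned that the lone pair on N7 lacked conjugation to a carbonyl in the reactant. It expected the product to gain two amide-type conjugations on N7 and a full carbonyl at C6. The step should therefore clearly favour the product.

So what does the saddle point cost? What follows is electronic energy at ωB97M-V/def2-TZVP on geometries from B3LYP-D3(BJ)/def2-SVP in the gas phase wherever nothing else is named, with each barrier counted from the reactant at its lowest located minimum. For this saddle point the calculation finds a 25.1 kcal/mol barrier in electronic energy above the reactant at its lowest located minimum at ωB97M-V/def2-TZVP//B3LYP-D3(BJ)/def2-SVP in the gas phase. The blind forecast of 30.0 kcal/mol for the barrier in electronic energy above the reactant at its lowest located minimum at ωB97M-V/def2-TZVP//B3LYP-D3(BJ)/def2-SVP in the gas phase lies 4.9 kcal/mol over the calculated value.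

Does that figure depend on the level? Set side by side, on the geometries optimised at B3LYP-D3(BJ)/def2-SVP, the saddle point's and those of the minima on both sides, the barrier in electronic energy above the reactant at its lowest located minimum in the gas phase comes to 23.2 kcal/mol at B3LYP-D3(BJ)/def2-SVP, 22.8 kcal/mol at B3LYP-D3(BJ)/def2-TZVP, 23.1 kcal/mol at PBE0-D3(BJ)/def2-SVP, 22.7 kcal/mol at PBE0-D3(BJ)/def2-TZVP and 25.1 kcal/mol at ωB97M-V/def2-TZVP.

How far does each level sit from the one that made the geometries? For the basis set, going from B3LYP-D3(BJ)/def2-SVP to B3LYP-D3(BJ)/def2-TZVP//B3LYP-D3(BJ)/def2-SVP, in electronic energy in the gas phase, moves the barrier, counted from the reactant at its lowest located minimum, by 0.4 kcal/mol, which counts as about the same. For the functional, going from B3LYP-D3(BJ)/def2-SVP to PBE0-D3(BJ)/def2-SVP//B3LYP-D3(BJ)/def2-SVP, in electronic energy in the gas phase, moves the barrier, counted from the reactant at its lowest located minimum, by 0.1 kcal/mol, which counts as about the same. With functional and basis set both changed, going from B3LYP-D3(BJ)/def2-SVP to PBE0-D3(BJ)/def2-TZVP//B3LYP-D3(BJ)/def2-SVP, in electronic energy in the gas phase, moves the barrier, counted from the reactant at its lowest located minimum, by 0.5 kcal/mol, which counts as about the same.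

What does a surrounding continuum do to the barrier? Going from the gas phase to a conductor-like polarizable continuum model of acetonitrile at B3LYP-D3(BJ)/def2-SVP, in electronic energy, moves the barrier, counted from the reactant at its lowest located minimum, by 0.3 kcal/mol, which counts as about the same. Next, going from the gas phase to the SMD (solvation model based on density) continuum model of acetonitrile at B3LYP-D3(BJ)/def2-SVP, in electronic energy, moves the barrier, counted from the reactant at its lowest located minimum, by 0.8 kcal/mol, which counts as about the same. Lastly, going from the gas phase to a conductor-like polarizable continuum model of toluene at B3LYP-D3(BJ)/def2-SVP, in electronic energy, moves the barrier, counted from the reactant at its lowest located minimum, by 0.1 kcal/mol, which counts as about the same.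

Where does the step lead? The path ends with a reaction energy in electronic energy between the minima at the two ends of the path at ωB97M-V/def2-TZVP//B3LYP-D3(BJ)/def2-SVP in the gas phase that comes to -13.9 kcal/mol. The same path shows a reaction energy in electronic energy between the minima at the two ends of the path at B3LYP-D3(BJ)/def2-SVP in the gas phase that comes to -17.3 kcal/mol. The calculation adds a reaction energy in electronic energy between the separate, relaxed molecules of the two sides at ωB97M-V/def2-TZVP//B3LYP-D3(BJ)/def2-SVP in the gas phase that comes to -17.7 kcal/mol. The blind forecast of -18.0 kcal/mol for the reaction energy in electronic energy between the separate, relaxed molecules of the two sides at ωB97M-V/def2-TZVP//B3LYP-D3(BJ)/def2-SVP in the gas phase lies 0.3 kcal/mol under the calculated value and counts as a hit.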